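`C[S:3]C.CC[C@@H:8](C)[Cl:4]`

Look at what is drawn before you think about anything else. S3 carries two methyl groups. C8 carries a hydrogen, a methyl group, an ethyl group and Cl4. Here is the whole step: `C[S:3]C.CC[C@@H:8](C)[Cl:4]>>CC[C@H:8](C)[S+:3](C)C.[Cl-:4]`. As drawn, from left to right, this step is a bimolecular alkylation of a sulfide by an alkyl halide to a sulfonium salt. Read the two sides against each other and you see that S3-C8 forms and C8-Cl4 breaks. Both reactants are neutral as drawn, while the right side holds a cation and an anion, with the positive formal charge on S3 and Cl4 leaving as chloride.

What could a forecaster say from these structures alone? The forecaster reasoned that the branching at secondary C8 would raise the barrier. The forecaster judged chloride a reasonable leaving group but no excellent one, and it thought that a neutral nucleophile of moderate strength would add to the climb. The forecaster reasoned that C8-Cl4 would change before S3-C8 because the departing chlorine would have to carry charge away from a neutral nucleophile. The forecaster argued that charge would separate along the path and that the products would lie above the neutral complex, so it expected a late transition state. It pictured a single stage with one transition state and no intermediate.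

Now leave the structures and walk the path from the reactant end. The level is B3LYP-D3(BJ)/ma-def2-SVP (with p functions on hydrogen) in a conductor-like polarizable continuum model of acetonitrile and the energies are given in electronic energy, unless something else is named; a barrier is counted from the complex of the two partners; the geometries were optimised in that medium too. Bond orders are Wiberg bond orders in the IAO basis. Keep your eye on C8, where S3 and Cl4 both attach: at 24% of the stretch of the path in which the bonds change the electronic energy at B3LYP-D3(BJ)/ma-def2-SVP (with p functions on hydrogen) in a conductor-like polarizable continuum model of acetonitrile is 13.8 kcal/mol above the complex of the two partners, with S3-C8 at 2.94 Å (bond order 0.09), C8-Cl4 at 2.31 Å (0.59).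

Where does the transition state lie? The transition state comes at 46% of the stretch of the path in which the bonds change. The blind forecast that the transition state would be late does not hold: judged by how far the bond changes have come at the transition state, 48% on average (under 40% early, over 60% late), the transition state is central; the per cent of the stretch says where it lies on the way, which is another measure.

How high is the barrier? The calculation gives a barrier in electronic energy above the complex of the two partners at ωB97M-V/def2-TZVP//B3LYP-D3(BJ)/ma-def2-SVP (with p functions on hydrogen) in a conductor-like polarizable continuum model of acetonitrile that comes to 25.6 kcal/mol. Along the path itself you meet a barrier in electronic energy above the complex of the two partners at B3LYP-D3(BJ)/ma-def2-SVP (with p functions on hydrogen) in a conductor-like polarizable continuum model of acetonitrile that comes to 16.9 kcal/mol. The blind forecast of 25.0 kcal/mol for the barrier in electronic energy above the complex of the two partners at B3LYP-D3(BJ)/ma-def2-SVP (with p functions on hydrogen) in a conductor-like polarizable continuum model of acetonitrile was 8.1 kcal/mol too high.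

Do the two bonds change together or one after the other? The blind forecast that C8-Cl4 would change before S3-C8 along the path holds: along the path C8-Cl4 changes before S3-C8. In numbers, C8-Cl4 is half changed at 35% of the stretch of the path in which the bonds change, and S3-C8 is half changed at 61% of that stretch. As for the shape of the path, the blind forecast that the path would run in one stage holds: the path runs in one stage.

Look again at S3 and Cl4 on C8: at 51% of the stretch of the path in which the bonds change the electronic energy at B3LYP-D3(BJ)/ma-def2-SVP (with p functions on hydrogen) in a conductor-like polarizable continuum model of acetonitrile is 16.7 kcal/mol above the complex of the two partners, with S3-C8 at 2.65 Å (bond order 0.33), C8-Cl4 at 2.63 Å (0.26). The point at 51% of that stretch is not the path's end: its energy stands 22.8 kcal/mol above the minimum at the product end of the path. The calculation gives a reaction energy of -6.1 kcal/mol in electronic energy between the minima at the two ends of the path at B3LYP-D3(BJ)/ma-def2-SVP (with p functions on hydrogen) in a conductor-like polarizable continuum model of acetonitrile.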